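Student: What happens, bond by bond, when ethylhydrazine throws out methane in a single step?

Tutor: Begin at the reactant end of the path, with every bond as drawn. The molecule is `CCNN`, and with labels on the reacting atoms it reads `[NH2:8][NH:3][CH2:6][CH3:2]`. Follow the chain from one end to the other. The methyl carbon C2 is bonded to the methylene carbon C6, C6 is bonded to the nitrogen N3, N3 is bonded to the terminal nitrogen N8, and N8 carries the hydrogen H8. The products are methane, `C`, and the fragment `[H]/[N:8]=[NH+:3]\[CH2-:6]`, in which N3 is drawn with a positive formal charge and C6 with a negative one.

Now compare the two sides of the reaction. The bond C6-C2 breaks and sets the methyl group free. The bond N8-H8 breaks as well. The bond C2-H8 forms, and this makes the methane. In the drawing of the fragment that stays, N3-N8 rises to a double bond. Count the atoms that take part: H8, N8, N3, C6 and C2. At the transition state these reacting atoms form a ring of five atoms.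

The drawings leave several things open. How high is the barrier? Where on the path does the transition state lie? Does the path have one stage or several? At the top, how does N8-H8 compare with C6-C2?

Two conventions are needed for the walk along the path. In what follows, by bond order is meant the Wiberg bond order in the IAO basis. For the energies, unless something else is named, an energy here is an electronic energy at B3LYP-D3(BJ)/def2-SVP in the gas phase, and a barrier is counted from the minimum at the reactant end of the path.

On the way from the reactant end, look at three things: the distance from C2 to H8, the length of C6-C2, and the hold of N8 on its hydrogen. In the calculation, 25% into the stretch of the path in which the bonds change, the electronic energy at B3LYP-D3(BJ)/def2-SVP in the gas phase stands at 48.9 kcal/mol above the minimum at the reactant end of the path; C2-H8 is 1.92 Å long (bond order 0.06), C6-C2 is 2.18 Å long (0.80), N8-H8 is 1.03 Å long (0.86).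

Next comes the top of the path. For its place, the transition state lies at 63% of the stretch of the path in which the bonds change. Keep the same three bonds in view there: 63% into the stretch of the path in which the bonds change, the electronic energy at B3LYP-D3(BJ)/def2-SVP in the gas phase stands at 71.0 kcal/mol above the minimum at the reactant end of the path; C2-H8 is 1.47 Å long (bond order 0.43), C6-C2 is 2.46 Å long (0.38), N8-H8 is 1.26 Å long (0.52). On the comparison of the two breaking bonds, at the transition state, N8-H8 is less advanced than C6-C2. As for its character, judged by how far the bond changes have come, the transition state is central. On the number of stages, the path runs in one stage.

The height of the top is a barrier in electronic energy above the minimum at the reactant end of the path at B3LYP-D3(BJ)/def2-SVP in the gas phase that comes to 71.0 kcal/mol. A second energy on the same geometries yields a barrier in electronic energy above the minimum at the reactant end of the path at ωB97M-V/def2-TZVP//B3LYP-D3(BJ)/def2-SVP in the gas phase that comes to 77.4 kcal/mol.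

What remains is the product end, where the thing to check is whether the former H8 now belongs to C2 and how distant the methyl carbon is from C6. The computed path shows that 98% into the stretch of the path in which the bonds change, the electronic energy at B3LYP-D3(BJ)/def2-SVP in the gas phase stands at 43.3 kcal/mol above the minimum at the reactant end of the path; C2-H8 is 1.10 Å long (bond order 0.90), C6-C2 is 2.68 Å long (0.04), N8-H8 is 1.80 Å long (0.07).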